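At the reactant end of the path, before any bond has started to change, there are two molecules, and the change they undergo is drawn as `CCC[C:1]#[N+:3][S-:9].CCS[CH:6]=[CH2:7]>>CCC[C:1]1=[N:3][S:9][CH2:7][C@@H:6]1SCC`. As drawn, from left to right, this step is a 1,3-dipolar cycloaddition of a nitrile sulfide to an alkene.

The nitrile sulfide has three reacting atoms in a row: C1, N3 and S9. C1 is triple-bonded to N3, and N3 is singly bonded to S9. As drawn, N3 carries a formal positive charge and S9 a formal negative charge, and the molecule as a whole is neutral. Besides N3, the one neighbour of C1 is a propyl group, an unbranched chain of three carbons. S9 is terminal and has N3 as its one neighbour.

The alkene has its double bond between C6 and C7. C7 is a methylene end with two hydrogens. C6 carries one hydrogen and an ethylthio group, so a sulfur atom stands directly on this reacting carbon, and an ethyl group stands on that sulfur. That sulfur takes part in neither new bond.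

The drawing pairs the atoms in one orientation. C1 goes to C6, the carbon with the ethylthio group, and S9 goes to C7, the methylene end. Two bonds form: C1-C6 and S9-C7. C1-N3 drops to a double bond, and C6-C7 drops to a single bond. Every link already present in the two molecules remains in the product, and no bond is drawn as broken.

The product is a neutral five-membered ring with two heteroatoms in it. Its sequence runs from C1 to N3, on to S9, to C7, to C6, and back to C1. The formal charges on N3 and S9 are gone. The ring has its double bond between C1 and N3, with the propyl group still on C1. S9 now has N3 and C7 as its neighbours, and C7 is a ring methylene. C6 holds a hydrogen and the ethylthio group, has four different neighbours, and is drawn as a stereocentre of one configuration. The product thus holds two sulfur atoms: S9 in the ring, and the ethylthio sulfur attached to C6.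

These are the two ends of the path, and the new bonds C1-C6 and S9-C7 are the two to watch along it.

Energies are electronic, at B3LYP-D3(BJ)/def2-SVP in the gas phase, counted from the complex of the two partners; how far a bond has come means the share made of its change in Wiberg bond order between the path's two ends. 12.9 kcal/mol up to the saddle point, -34.5 kcal/mol from end to end of the path. The saddle point in numbers: C1-C6 2.21 Å (bond order 0.31) and S9-C7 2.67 Å (bond order 0.30). The 410 steps of its class, computed alike, have a median of 27% for how far the two forming bonds have come at the saddle point, and eight of ten lie between 22% and 32%; here it is 31% on the mean: this step lies at the upper edge of that span, within a point of its end. Of these steps the half with a reaction energy of -33.6 kcal/mol or under has its saddle points at a median of 26%, the other half at 29%: in this class the bonds have come less far at the saddle points of the more downhill steps; this step is of the more downhill half. From class to class: of the 87 classes computed alike, the third whose median reaction energies are the most downhill (-107.9 kcal/mol to -31.5 kcal/mol) has its classes' saddle points at a median of 27%, the middle third 39%, the third at the uphill end (-9.5 kcal/mol to +39.7 kcal/mol) 51%; this step's class, at -33.6 kcal/mol, is of the first third; for related steps textbooks know this direction, the more downhill the earlier the saddle point, as the Hammond postulate. Eight of ten or more of the steps of this step's class keep within 5 points of its median; allow for as much on a next step of the class; less far the more downhill that next step is. B3LYP-D3(BJ)/def2-SVP puts this step's reaction energy too high: on the same geometries ωB97M-V/def2-TZVP gives -42.1 kcal/mol. At ωB97M-V/def2-TZVP the median reaction energy for this step's class would be about -44 kcal/mol in place of -33.6 kcal/mol.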